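In `C=[C:2](C)[CH2:7][O:9][CH:3](O)[CH3:5]` the oxygen O9 links two carbons. On one side stands C7, a methylene carbon bonded to C2, and C2 carries a methyl group and a terminal methylene group through a double bond. On the other side stands C3, which bears a hydroxyl group and the methyl carbon C5, and H5 is one of the hydrogens on C5.

Which bonds have to change to reach `[CH2:5]=[CH:3]O`, `[CH2:7]=[O:9]` and `C=[CH:2]C`? C5-H5 breaks and C2-H5 forms, so the hydrogen passes from one end of the chain to the other. C3-O9 breaks and C7-C2 breaks. C3-C5 rises to a double bond, and C7-O9 rises to a double bond. One molecule gives three fragments.

What shape do the reacting atoms take at the saddle point? They form a ring of six atoms: C2, C7, O9, C3, C5 and H5.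

From where are the energies counted, and on which structures? Here energies are given in electronic energy at B3LYP-D3(BJ)/def2-SVP in the gas phase, unless something else is named, and a barrier is counted from the minimum at the reactant end of the path. The saddle point and the minima on both sides were optimised at B3LYP-D3(BJ)/def2-SVP, and each other level is a single point on those structures.

How high is the climb at the level of the geometries? The optimised structures yield a barrier in electronic energy above the minimum at the reactant end of the path at B3LYP-D3(BJ)/def2-SVP in the gas phase that comes to 84.0 kcal/mol. Between the two ends of the path lies a 33.4 kcal/mol reaction energy in electronic energy between the minima at the two ends of the path at B3LYP-D3(BJ)/def2-SVP in the gas phase.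

What does the dispersion term do to this saddle point? Leaving it out, the calculation finds a barrier in electronic energy above the minimum at the reactant end of the path at B3LYP/def2-SVP//B3LYP-D3(BJ)/def2-SVP in the gas phase that comes to 84.5 kcal/mol. By the computed numbers, at B3LYP-D3(BJ)/def2-SVP, in electronic energy, the D3(BJ) dispersion term moves the barrier, counted from the minimum at the reactant end of the path, by 0.5 kcal/mol, which counts as about the same. The reaction itself then shows a 30.7 kcal/mol reaction energy in electronic energy between the minima at the two ends of the path at B3LYP/def2-SVP//B3LYP-D3(BJ)/def2-SVP in the gas phase.

What does M06-2X/def2-TZVP make of the same step? The single points come out with a barrier in electronic energy above the minimum at the reactant end of the path at M06-2X/def2-TZVP//B3LYP-D3(BJ)/def2-SVP in the gas phase that comes to 94.2 kcal/mol. Against the geometry's own level, going from B3LYP-D3(BJ)/def2-SVP to M06-2X/def2-TZVP//B3LYP-D3(BJ)/def2-SVP, in electronic energy in the gas phase, raises the barrier, counted from the minimum at the reactant end of the path, by 10.2 kcal/mol. For the three fragments this level has a 37.5 kcal/mol reaction energy in electronic energy between the minima at the two ends of the path at M06-2X/def2-TZVP//B3LYP-D3(BJ)/def2-SVP in the gas phase.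

And the remaining level, ωB97M-V/def2-TZVP? Its single points put a 35.2 kcal/mol reaction energy in electronic energy between the minima at the two ends of the path at ωB97M-V/def2-TZVP//B3LYP-D3(BJ)/def2-SVP in the gas phase between reactant and products. For the saddle point they lead to a barrier in electronic energy above the minimum at the reactant end of the path at ωB97M-V/def2-TZVP//B3LYP-D3(BJ)/def2-SVP in the gas phase that comes to 93.1 kcal/mol. Set beside the starting level, going from B3LYP-D3(BJ)/def2-SVP to ωB97M-V/def2-TZVP//B3LYP-D3(BJ)/def2-SVP, in electronic energy in the gas phase, raises the barrier, counted from the minimum at the reactant end of the path, by 9.1 kcal/mol.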